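The forecaster in this case could see the drawn reaction, `c1c(cccc1)S(=O)(c1sc(C[N:1](C)CCC[CH2:4][Br:6])cc1-c1ccccc1)=O>>C[N+:1]1(Cc2cc(-c3ccccc3)c(S(=O)(=O)c3ccccc3)s2)[CH2:4]CCC1.[Br-:6]`, and the list of bonds that change. It could see no energy, no length and no bond order from the calculation. In the reactant, N1 bears a methyl group, a chain of four carbons ending in C4, which carries Br6, and a methylene group joined to a thiophene ring. That ring holds a phenyl group and a phenylsulfonyl group. N1-C4 forms and C4-Br6 breaks. The ring drawn in the product has five atoms, the nitrogen and four carbons, and that nitrogen has a formal positive charge beside a bromide anion. The change drawn is a displacement of bromide by an amine of the same chain, which closes a ring.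

The forecaster pictured the nitrogen attacking C4 on the side opposite the bromine. It reasoned that a neutral reactant giving separated charges should put heavy charge separation into the transition state, and that this should push it late. The forecaster judged the five-membered closure favourable. It expected the tether to bring the nitrogen lone pair nearly collinear with the breaking bond. The forecaster thought the sulfonyl-bearing thiophene would lower nucleophilicity a little, and it thought the large ring framework could stabilise the developing cation. The forecaster concluded that such effects would roughly cancel. It argued that bromide should be a good leaving group, while charge separation should still cost energy. For the geometry, the forecaster expected a strongly stretched carbon-bromine bond. It expected the nitrogen-carbon bond to be fairly advanced, though well above its final length.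

A neural network potential named OrbMol v2 gave coordinates and energies. Gas-phase electronic energy is meant, measured from the minimum on the reactant side, save where noted.

For the step as drawn, the computation shows a barrier that comes to 25.8 kcal/mol. The blind guess of 20.0 kcal/mol for the barrier lay 5.8 kcal/mol too low. The two sides of the step differ by a -1.1 kcal/mol reaction energy between the minima at either end, where the products stay together as an ion pair. The path started from one initial conformer.

The geometry of the saddle point comes next. Bond orders are of Wiberg's kind, taken from GFN2-xTB. On the nitrogen side, the optimised structures have N1-C4 at 1.51 Å at the path's product end and N1-C4 at 2.04 Å at the saddle point, with an N1-C4 bond order of 0.33. The forecast of 2.08 Å for N1-C4 was 0.04 Å too long. On the bromine side, the computed geometries show C4-Br6 at 1.96 Å in the path's first minimum and C4-Br6 at 2.52 Å at the saddle point, with a C4-Br6 bond order of 0.54. The forecast of 2.55 Å for C4-Br6 was 0.03 Å too long. The potential imitates ωB97M-V/def2-TZVPD.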